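`C[C@@:1]12[N:4]=[N:6][C@@H:10]([N:2]=[N:5]1)[C:8](C)=[C:7]2C(F)(F)F`

C1 carries a methyl group and is bonded to C7, which bears the trifluoromethyl group. C10 carries a hydrogen and is bonded to C8, which bears the second methyl group. C7 and C8 share a double bond. C1 and C10 are the two bridgeheads, and each is bonded to one nitrogen of the N4-N6 unit and to one nitrogen of the N2-N5 unit; both of these units are drawn as double bonds.

The step as drawn is `C[C@@:1]12[N:4]=[N:6][C@@H:10]([N:2]=[N:5]1)[C:8](C)=[C:7]2C(F)(F)F>>C[c:1]1[n:4][n:6][cH:10][c:8](C)[c:7]1C(F)(F)F.[N:2]#[N:5]`. As drawn, from left to right, this step is a retro-Diels-Alder loss of dinitrogen from the bicyclic adduct of an azine and an alkyne.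

Two bonds break, C1-N5 and N2-C10. N2 and N5 leave as dinitrogen, and C1, N4, N6, C10, C8 and C7 remain as one ring. That ring keeps the same groups as drawn: methyl on C1, trifluoromethyl on C7, methyl on C8 and hydrogen on C10.

What should happen on the way? From these structures the forecaster reasoned that a strongly downhill fragmentation should have an early transition state. It thought that the methyl group on the fully substituted C1 should support the change there better than the hydrogen on C10 could, so C1-N5 should lengthen before N2-C10. The forecaster argued that one continuous loosening with no intermediate would make a path of a single stage. The forecaster reasoned that the azo group left in the ring and the new aromatic ring should ease the loss of dinitrogen.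

The level is B3LYP-D3(BJ)/def2-SVP in the gas phase, the energies are given in electronic energy and a barrier is counted from the minimum at the reactant end of the path, unless something else is named. By bond order is meant the Wiberg bond order in the IAO basis, by charge the IAO charge.

The bonds to look at are C1-N5 and N2-C10: the point at 2% of the stretch of the path in which the bonds change has an electronic energy at B3LYP-D3(BJ)/def2-SVP in the gas phase of 0.4 kcal/mol above the minimum at the reactant end of the path, with 1.58 Å for C1-N5 (bond order 0.83), 1.57 Å for N2-C10 (0.85).

Where does the transition state lie? The transition state comes at 14% of the stretch of the path in which the bonds change. The blind forecast that the transition state would be early holds: at the transition state the two breaking bonds stand, on average, at 23% of their change in bond order; under 40% counts as early and over 60% as late, so it is early; the per cent of the stretch measures something else, the place on the way.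

Do C1-N5 and N2-C10 change one after the other, or in one go? The blind forecast that C1-N5 would change before N2-C10 along the path does not hold: along the path C1-N5 and N2-C10 change together. C1-N5 is half changed at 32% of the stretch of the path in which the bonds change, and N2-C10 is half changed at 33% of that stretch.

How many stages does the path have? The blind forecast that the path would run in one stage holds: the path has a single stage.

How high is the climb? The computed climb comes to a 1.9 kcal/mol barrier at ωB97M-V/def2-TZVP//B3LYP-D3(BJ)/def2-SVP in the gas phase, in electronic energy, above the minimum at the reactant end of the path. The path's own figure is a 1.1 kcal/mol barrier at B3LYP-D3(BJ)/def2-SVP in the gas phase, in electronic energy, above the minimum at the reactant end of the path. The blind forecast of 17.0 kcal/mol for the barrier in electronic energy above the minimum at the reactant end of the path at B3LYP-D3(BJ)/def2-SVP in the gas phase proved 15.9 kcal/mol too high.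

The same two bonds, C1-N5 and N2-C10, come next: the point at 72% of the stretch of the path in which the bonds change has an electronic energy at B3LYP-D3(BJ)/def2-SVP in the gas phase of 29.5 kcal/mol below the minimum at the reactant end of the path, with 2.22 Å for C1-N5 (bond order 0.11), 2.24 Å for N2-C10 (0.12).

The path goes on beyond the point at 72% of that stretch: the energy there is still 30.4 kcal/mol above the minimum at the product end of the path. For the whole step the calculation gives a -59.9 kcal/mol reaction energy at B3LYP-D3(BJ)/def2-SVP in the gas phase, in electronic energy, between the minima at the two ends of the path.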